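Let us begin with the groups on the board: `CC(C)=C1C[C@@](CO)(COC(=O)c2ccc(C#Cc3ccc([C:2]#[CH:4])cc3)cc2)OC1=O.COc1ccc([N:7]=[N+:9]=[N-:3])cc1>>COc1ccc(-[n:7]2[cH:4][c:2](-c3ccc(C#Cc4ccc(C(=O)OC[C@]5(CO)CC(=C(C)C)C(=O)O5)cc4)cc3)[n:3][n:9]2)cc1`. C4 carries only its hydrogen. C2 carries a benzene ring, and across that ring stands the second alkyne of the substrate. On the azide, N7 carries the methoxy-bearing aromatic ring, N9 is the central nitrogen, and N3 is the terminal one. The ester, the lactone and the hydroxymethyl group appear unchanged on the right-hand side, and so does the second alkyne. Two bonds form, C4-N7 and C2-N3. The product holds a new five-membered ring.

As drawn, the step is a cycloaddition of an azide to a terminal alkyne that gives the 1,4-triazole.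

What should we make of this from the drawing? The forecaster saw the structures, the changing bonds, the method and the questions, but no number. The forecaster reasoned that bending the azide and the alkyne away from linearity would be the main cost. It judged neither partner to be strongly activated, so it expected no strong polar acceleration. The forecaster expected both forming bonds to be long at the saddle point. It expected C4-N7 to be the shorter one, since it pictured N7 attacking an open terminal carbon. The forecaster expected C2-N3 to be the longer one, since the aryl group on C2 would have to give up part of its conjugation with the alkyne. A neural network potential named OrbMol v2 provided the energies and coordinates. The potential imitates ωB97M-V with def2-TZVPD. A small network trained on similar steps at the potential's target DFT level corrected geometries and energies alike.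

So how far apart are the reacting atoms at the transition state? The optimised structure has 2.09 Å for C4-N7 and 2.20 Å for C2-N3 at the transition state. The guess of 2.10 Å for C4-N7 is 0.01 Å longer than the calculated value. Turning to the other forming bond, the forecast of 2.27 Å for C2-N3 is 0.07 Å longer than the calculated value.

Now we ask how much bonding these distances carry. Charges and Wiberg bond orders were taken from GFN2-xTB. The two new contacts show a bond order of 0.26 for C4-N7 in the transition structure and a bond order of 0.24 for C2-N3. The alkyne and the azide show a bond order of 2.53 for C4-C2, a bond order of 1.43 for N7-N9 and a bond order of 2.10 for N9-N3. For comparison, the new ring of the product has C4-N7 measuring 1.35 Å at the path's end and C2-N3 at 1.36 Å at the end of the path.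

Then we come to the height of the saddle point. The measure is gas-phase electronic energy, from the complex of both partners. This step has a barrier of 24.3 kcal/mol. The blind forecast of 23.0 kcal/mol for the barrier lies 1.3 kcal/mol under the calculated value. And where does the step finish? For the whole step we write down a reaction energy of -69.0 kcal/mol, from the first minimum to the last. A single conformer and arrangement of the partners was followed, and a lower one may exist.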